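`C[Si:1](C)(C)[N:4]1CC[C@H](CC#N)[C:9]1=[O:8]>>C[Si:1](C)(C)[O:8][C:9]1=[N:4]CC[C@@H]1CC#N`

`C[Si:1](C)(C)[N:4]1CCC[C:9]1=[O:8]>>C[Si:1](C)(C)[O:8][C:9]1=[N:4]CCC1`

The two reactions drawn here belong to one class: read from left to right, each is a 1,3-shift of a silyl group from nitrogen to oxygen.

Both reactions share one core: a ring of five atoms that holds N4, three further carbons and the carbonyl carbon C9, with O8 double-bonded to C9 outside the ring and a trimethylsilyl group attached to N4 through Si1. Each reactant is a cyclic amide silylated at nitrogen. In the cyanomethyl member and the hydrogen member alike, the Si1-O8 bond forms and the Si1-N4 bond breaks. N4-C9 rises to a double bond, and C9-O8 drops to a single bond. The silicon keeps its three methyl groups, and the ring stays closed. The one group that differs sits on the ring carbon bonded directly to C9. In the cyanomethyl member that carbon bears a cyanomethyl group, a methylene carrying a cyano group; in the hydrogen member a hydrogen stands in that position. This carbon is next to C9 and two bonds away from N4 and from O8, and none of its own bonds forms or breaks. Each product is a cyclic imidate with the trimethylsilyl group on O8.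

Both kinds of energy are computed on one set of geometries, optimised at B3LYP-D3(BJ)/def2-SVP, with the harmonic frequencies from there; the barriers are given at B3LYP-D3(BJ)/def2-SVP, in the gas phase, all of them; which barrier is the lower is said only for gaps over 1.0 kcal/mol; a barrier means, for both members, the height above the reactant at its lowest located minimum; the free energies are for 298.15 K, each molecule taken as an ideal gas at 1 atm.

In electronic energy one finds a barrier of 28.9 kcal/mol for the cyanomethyl member and of 27.6 kcal/mol for the hydrogen member; between the two lies a gap of 1.3 kcal/mol, the hydrogen member being the lower.

The cyanomethyl member comes to a barrier of 28.1 kcal/mol in free energy, the hydrogen member to one of 27.4 kcal/mol; with 0.7 kcal/mol between the two, the barriers are too close to call.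

From electronic energy to free energy the cyanomethyl member's barrier moves by -0.8 kcal/mol and the hydrogen member's by -0.2 kcal/mol: the gap (the hydrogen member's barrier less the cyanomethyl member's) goes from -1.3 kcal/mol to -0.7 kcal/mol and so moves by 0.6 kcal/mol.

Among 236 counted pairs that 163 reactions of the class form, by size, the median move is 0.6 kcal/mol for a barrier and 0.5 kcal/mol for a gap, and eight gaps of ten move by 1.2 kcal/mol or less; where the gap is called in electronic energy, in 158 pairs, the order holds in free energy in 127, turns in 2 and is too close to call in 29; this pair is one of those counted.

If a further pair of this class is in question, the gap in electronic energy carries over to free energy as it is, within 1.2 kcal/mol in eight cases of ten; a single barrier moves further, though by less than twice as much: 0.6 kcal/mol in the median against 0.5 kcal/mol; none of these numbers says how accurate the harmonic treatment is.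

The gap of this pair moves by 0.6 kcal/mol, which lies within the 1.2 kcal/mol that covers eight cases of ten; the pair's order, called in electronic energy, comes too close to call in free energy.

How often such an estimate holds was counted on some computed cases of the class; for further cases it may hold less often.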